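`N#Cc1ccc([C:7]2=[CH:6][CH2:10][CH:8]=[CH:11][CH2:9]2)cc1`

The ring that reacts carries a single substituent: an aryl ring, joined to C7, that bears a cyano group at the position opposite its point of attachment. C7 is doubly bonded to C6 and singly bonded to C9, so the saturated ring carbon C9 stands right next to the substituted carbon. On its other side C9 is bonded to C11, and C11 is doubly bonded to C8. The second saturated ring carbon, C10, lies opposite C9 in the ring, between C6 and C8. Each of C9 and C10 bears two hydrogens, and one of each pair is named here after its carbon: H9 on C9 and H10 on C10. The reaction as drawn is `N#Cc1ccc([C:7]2=[CH:6][CH2:10][CH:8]=[CH:11][CH2:9]2)cc1>>N#Cc1ccc(-[c:7]2[cH:6][cH:10][cH:8][cH:11][cH:9]2)cc1.[H][H]`. The step drawn here, read from left to right, is a loss of dihydrogen from a cyclohexa-1,4-diene to an arene. H10-C10 and C9-H9 break and H10-H9 forms, so H10 and H9 leave as one molecule. The six ring bonds C10-C6, C10-C8, C7-C9, C9-C11, C6-C7 and C11-C8 all become bonds of the new arene. The aryl ring and its cyano group appear in none of the bonds that change.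

From these structures one would expect a thermal departure of the two hydrogens through a single cyclic transition state. The forecaster reasoned that both carbon-hydrogen bonds would break and H10-H9 would form in the same motion, and that no intermediate or second stage would intervene. The forecaster argued that C9 would be allylic and, mistakenly, benzylic-like (it is in fact homobenzylic), while C10 would be more remote from the aryl group. It wrongly supposed that, as C9-H9 stretched, electron reorganisation at C9 should spread into the aryl system, and the cyano group should help to accept charge; the aryl ring sits on C7, the middle carbon of the allyl unit, so charge at C9 cannot delocalise into it. The forecaster concluded that C9-H9 should loosen first, that H10-C10 should come next and that H10-H9 should form last. It reasoned that the hydrogens would have to be largely detached before they could pair up. Breaking two carbon-hydrogen bonds at once should carry a high cost, and the aryl substituent should lower it only modestly. Both carbon-hydrogen bonds would have to stretch substantially before the hydrogen molecule formed, so the transition state should lie roughly midway, neither early nor late.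

The path can now be followed from the reactant end. Throughout, energies are given in electronic energy at B3LYP-D3(BJ)/def2-SVP in the gas phase, unless something else is named, and a barrier is counted from the minimum at the reactant end of the path. Bond orders are Wiberg bond orders in the IAO basis. The three bonds to watch are H10-H9, H10-C10 and C9-H9. Where do the two named hydrogens stand partway up the energy profile? At 25% of the stretch of the path in which the bonds change the electronic energy at B3LYP-D3(BJ)/def2-SVP in the gas phase is 43.4 kcal/mol above the minimum at the reactant end of the path, with H10-H9 at 1.18 Å (bond order 0.25), H10-C10 at 1.40 Å (0.62), C9-H9 at 1.39 Å (0.63).

Where does the transition state lie? The transition state comes at 35% of the stretch of the path in which the bonds change. The blind forecast that the transition state would be central holds: judged by how far the bond changes have come, the transition state is central. The climb to this transition state comes out as a barrier of 46.2 kcal/mol in electronic energy above the minimum at the reactant end of the path at B3LYP-D3(BJ)/def2-SVP in the gas phase. Beside it stands a barrier of 49.5 kcal/mol in electronic energy above the minimum at the reactant end of the path at ωB97M-V/def2-TZVP//B3LYP-D3(BJ)/def2-SVP in the gas phase. On the height of the climb, the blind forecast of 44.0 kcal/mol for the barrier in electronic energy above the minimum at the reactant end of the path at B3LYP-D3(BJ)/def2-SVP in the gas phase was 2.2 kcal/mol too low.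

Do the two carbon-hydrogen bonds give way together or one after the other? Along the path H10-C10 and C9-H9 change together, and at the transition state, H10-C10 and C9-H9 are about equally far along. For the sequence of bond changes, the blind forecast that C9-H9 would change before H10-H9 along the path has the numbers leaning in its favour: the bond orders put C9-H9 ahead, though not by enough on every measure for a firm call. The forecast that the path would run in one stage holds: along the path the bonds change in one stage.

Beyond the transition state the same three bonds come into view again, now with the two hydrogens on the far side of the saddle point. At 73% of the stretch of the path in which the bonds change the electronic energy at B3LYP-D3(BJ)/def2-SVP in the gas phase is 31.8 kcal/mol above the minimum at the reactant end of the path, with H10-H9 at 0.78 Å (bond order 0.86), H10-C10 at 1.91 Å (0.10), C9-H9 at 1.89 Å (0.10). At 73% of that stretch the path is not yet at its end: the energy there lies 34.4 kcal/mol above the minimum at the product end of the path. The step comes with a -2.6 kcal/mol reaction energy in electronic energy between the minima at the two ends of the path at B3LYP-D3(BJ)/def2-SVP in the gas phase.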